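I look at what is drawn: `CN(C)C(=O)[C:9]1=[CH:6][CH:1]=[CH:7][C@@H:8]1[SiH3:5]>>CN(C)C(=O)[C:9]1=[CH:8][C@@H:7]([SiH3:5])[CH:1]=[CH:6]1`. The silyl group sits on C8, a saturated ring carbon. C8 is bonded to C7 and to C9. The dimethylamide group sits on C9. C7 carries one hydrogen. The ring has five carbons.

Now the bonds. Si5-C7 forms. Si5-C8 breaks. C8-C9 rises to a double bond. C1-C6 rises to a double bond. C7-C1 drops to a single bond. C6-C9 drops to a single bond.

As drawn, from left to right, this step is a [1,5]-sigmatropic shift of a silyl group around a cyclopentadiene ring.

How high should this climb be? The forecaster reasoned that silicon should migrate easily thanks to its long, polarizable bonds and low-lying empty orbitals. It thought the amide should neither raise nor lower the barrier much. It expected a barrier like that of the parent ring without the amide.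

And where should the step end? The forecaster reasoned that C9 would move from the end of the diene to an inner position. It expected the carbonyl to lose its linear conjugation there, with the product slightly above the reactant. It also reasoned that the reactant would pay for having silicon next to C9, and that the move would relieve this cost. It judged that the two effects should roughly cancel, leaving the step slightly uphill.

Now I need an energy. What follows is electronic energy at ωB97M-V/def2-TZVP on geometries from B3LYP-D3(BJ)/def2-SVP in the gas phase wherever nothing else is named, with each barrier counted from the reactant at its lowest located minimum.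

The calculation gives a barrier of 12.9 kcal/mol in electronic energy above the reactant at its lowest located minimum at ωB97M-V/def2-TZVP//B3LYP-D3(BJ)/def2-SVP in the gas phase. On the height of the step, the blind forecast of 15.0 kcal/mol for the barrier in electronic energy above the reactant at its lowest located minimum at ωB97M-V/def2-TZVP//B3LYP-D3(BJ)/def2-SVP in the gas phase lies 2.1 kcal/mol over the calculated value.

I go through the kinds of energy one at a time. With zero-point energy I reach a barrier of 12.5 kcal/mol in electronic energy with zero-point energy above the reactant at its lowest located minimum at ωB97M-V/def2-TZVP//B3LYP-D3(BJ)/def2-SVP in the gas phase.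

The enthalpy of activation is the heat content of the saddle point minus that of the reactant, with zero-point and thermal terms included. For enthalpy I get a barrier of 12.1 kcal/mol in enthalpy above the reactant at its lowest located minimum at ωB97M-V/def2-TZVP//B3LYP-D3(BJ)/def2-SVP in the gas phase.

Free energy brings me to a barrier of 12.9 kcal/mol in free energy (harmonic, 1 atm) above the reactant at its lowest located minimum at ωB97M-V/def2-TZVP//B3LYP-D3(BJ)/def2-SVP in the gas phase. Treating the low modes differently, I get a barrier of 12.8 kcal/mol in free energy (low modes after Grimme, 1 atm) above the reactant at its lowest located minimum at ωB97M-V/def2-TZVP//B3LYP-D3(BJ)/def2-SVP in the gas phase.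

Now I change the standard state. The harmonic treatment gives a barrier of 12.9 kcal/mol in free energy (harmonic, 1 M) above the reactant at its lowest located minimum at ωB97M-V/def2-TZVP//B3LYP-D3(BJ)/def2-SVP in the gas phase. The other treatment of the low modes gives a barrier of 12.8 kcal/mol in free energy (low modes after Grimme, 1 M) above the reactant at its lowest located minimum at ωB97M-V/def2-TZVP//B3LYP-D3(BJ)/def2-SVP in the gas phase.

Next I keep the geometries and change the level. On the geometries optimised at B3LYP-D3(BJ)/def2-SVP, the saddle point's and those of the minima on both sides, the barrier in electronic energy above the reactant at its lowest located minimum in the gas phase comes to 15.3 kcal/mol at B3LYP-D3(BJ)/def2-SVP, 14.4 kcal/mol at B3LYP-D3(BJ)/def2-TZVP, 11.4 kcal/mol at PBE0-D3(BJ)/def2-TZVP, 14.6 kcal/mol at ωB97X-D/def2-SVP and 12.9 kcal/mol at ωB97M-V/def2-TZVP.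

I check the basis alone, and in electronic energy in the gas phase, the change from B3LYP-D3(BJ)/def2-SVP to B3LYP-D3(BJ)/def2-TZVP//B3LYP-D3(BJ)/def2-SVP moves the barrier, counted from the reactant at its lowest located minimum, by 0.9 kcal/mol, which counts as about the same. A change of functional comes next, and in electronic energy in the gas phase, the change from B3LYP-D3(BJ)/def2-SVP to ωB97X-D/def2-SVP//B3LYP-D3(BJ)/def2-SVP moves the barrier, counted from the reactant at its lowest located minimum, by 0.7 kcal/mol, which counts as about the same. I check one further pairing. In electronic energy in the gas phase, the change from B3LYP-D3(BJ)/def2-SVP to PBE0-D3(BJ)/def2-TZVP//B3LYP-D3(BJ)/def2-SVP lowers the barrier, counted from the reactant at its lowest located minimum, by 3.8 kcal/mol.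

That leaves the end of the step. The path closes with a reaction energy in electronic energy between the minima at the two ends of the path at ωB97M-V/def2-TZVP//B3LYP-D3(BJ)/def2-SVP in the gas phase that comes to 2.4 kcal/mol. I also have a reaction energy in electronic energy between the separate, relaxed molecules of the two sides at ωB97M-V/def2-TZVP//B3LYP-D3(BJ)/def2-SVP in the gas phase that comes to 2.4 kcal/mol. I note a reaction energy in electronic energy between the minima at the two ends of the path at B3LYP-D3(BJ)/def2-SVP in the gas phase that comes to 4.0 kcal/mol. The blind forecast of 1.0 kcal/mol for the reaction energy in electronic energy between the separate, relaxed molecules of the two sides at ωB97M-V/def2-TZVP//B3LYP-D3(BJ)/def2-SVP in the gas phase lies 1.4 kcal/mol under the calculated value and counts as a hit.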